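`CO[C@H:7]1[CH:2]=[C:8](Br)[C:4]1=O`

The reactant is a four-membered ring that carries a carbonyl group, a bromine and a methoxy group. The methoxy group and a hydrogen sit on C7, the bromine sits on C8, C4 carries the carbonyl oxygen, and C2 carries a hydrogen. The double bond of the ring joins C2 and C8, and C4 is bonded to both C7 and C8.

The step is drawn as `CO[C@H:7]1[CH:2]=[C:8](Br)[C:4]1=O>>CO/[CH:7]=[CH:2]/[C:8](Br)=[C:4]=O`. In it C4-C7 breaks, C4-C8 and C2-C7 each rise to a double bond, and C8-C2 drops to a single bond. The step drawn here, read from left to right, is an electrocyclic ring opening of a cyclobutenone to a vinylketene.

From the structures one would expect the methoxy group on C7 to turn outward as the ring opens, so that its lone pair could mix with the developing pi system. The forecaster reasoned that this donor participation would stabilise the transition state and would weaken C4-C7. Bromine on C8 was expected to have a small effect on the barrier. The forecaster concluded that the methoxy group would trim the barrier from the value of the parent ring. For the energy of the whole step, the gain from opening the ring should be offset by the loss of a full carbonyl and a carbon-carbon sigma bond in exchange for the ketene and the conjugated enol ether. The forecaster thought the methoxy conjugation would tip that balance toward a slightly uphill opening, but this mistakes the direction of the effect, since that conjugation stabilises the ring-opened product.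

Barriers are counted from the reactant at its lowest located minimum; unless something else is named they are given in electronic energy, in the gas phase, at ωB97M-V/def2-TZVP//B3LYP-D3(BJ)/def2-SVP. For the climb to the saddle point, the calculation gives a 26.3 kcal/mol barrier in electronic energy above the reactant at its lowest located minimum at ωB97M-V/def2-TZVP//B3LYP-D3(BJ)/def2-SVP in the gas phase. The blind forecast of 25.0 kcal/mol for the barrier in electronic energy above the reactant at its lowest located minimum at ωB97M-V/def2-TZVP//B3LYP-D3(BJ)/def2-SVP in the gas phase came out 1.3 kcal/mol too low, which counts as a hit.

On the geometries optimised at B3LYP-D3(BJ)/def2-SVP, the saddle point's and those of the minima on both sides, the barrier in electronic energy above the reactant at its lowest located minimum in the gas phase comes to 21.2 kcal/mol at B3LYP-D3(BJ)/def2-SVP, 20.2 kcal/mol at B3LYP-D3(BJ)/def2-TZVP, 26.6 kcal/mol at ωB97X-D/def2-SVP and 26.3 kcal/mol at ωB97M-V/def2-TZVP. Set against the level of the geometries, going from B3LYP-D3(BJ)/def2-SVP to B3LYP-D3(BJ)/def2-TZVP//B3LYP-D3(BJ)/def2-SVP, in electronic energy in the gas phase, moves the barrier, counted from the reactant at its lowest located minimum, by 0.9 kcal/mol, which counts as about the same. On the same footing, going from B3LYP-D3(BJ)/def2-SVP to ωB97X-D/def2-SVP//B3LYP-D3(BJ)/def2-SVP, in electronic energy in the gas phase, raises the barrier, counted from the reactant at its lowest located minimum, by 5.5 kcal/mol.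

The step leads to the vinylketene. The path has a reaction energy in electronic energy between the minima at the two ends of the path at B3LYP-D3(BJ)/def2-SVP in the gas phase that comes to -4.3 kcal/mol. It also has a reaction energy in electronic energy between the minima at the two ends of the path at ωB97M-V/def2-TZVP//B3LYP-D3(BJ)/def2-SVP in the gas phase that comes to -0.8 kcal/mol. The opening shows a reaction energy in electronic energy between the separate, relaxed molecules of the two sides at ωB97M-V/def2-TZVP//B3LYP-D3(BJ)/def2-SVP in the gas phase that comes to -0.2 kcal/mol. The blind forecast of 1.0 kcal/mol for the reaction energy in electronic energy between the separate, relaxed molecules of the two sides at ωB97M-V/def2-TZVP//B3LYP-D3(BJ)/def2-SVP in the gas phase came out 1.2 kcal/mol too high, which counts as a hit.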